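`CS(=O)(=O)[N:6]=[S@:5](C)[CH2:9][C:3](C)=[CH2:1]`

S5 carries a methyl group and the methylene carbon C9, and it is double-bonded to N6. N6 in turn carries a methanesulfonyl group. C9 is joined to C3, which bears a methyl group of its own and a double bond to the terminal methylene carbon C1. The reaction as drawn is `CS(=O)(=O)[N:6]=[S@:5](C)[CH2:9][C:3](C)=[CH2:1]>>CS(=O)(=O)[N:6]([CH2:1][C:3](C)=[CH2:9])[S:5]C`. The step drawn here, read from left to right, is a [2,3] rearrangement of an allyl sulfilimine to an N-allyl sulfenamide. As drawn, C1-N6 forms and C9-S5 breaks, while C1-C3 and S5-N6 drop to single bonds and C3-C9 rises to a double bond.

The forecaster expected the path to run in one stage through a single transition state, since the reactant would have no reason to fragment. The forecaster reasoned that the sulfonyl group would make N6 a weaker nucleophile, so the forming C1-N6 bond should lag. The forecaster also reasoned that the allylic C9-S5 bond would be long and weak, so it should loosen first. The step should be clearly downhill, and that exothermicity should push the transition state toward the reactant side, so an early transition state was to be expected. The forecaster expected the electron-poor nitrogen to raise the barrier somewhat.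

In what follows, here the level is B3LYP-D3(BJ)/def2-SVP in the gas phase, energies are told in electronic energy and a barrier is measured from the minimum at the reactant end of the path, save where something else is named. Throughout, bond orders are Wiberg bond orders in the IAO basis and charges are IAO charges.

The atoms to watch are C1 and N6, with C9 and S5 beside them: the point at 2% of the stretch of the path in which the bonds change has an electronic energy at B3LYP-D3(BJ)/def2-SVP in the gas phase of 4.1 kcal/mol above the minimum at the reactant end of the path, with 2.87 Å for C1-N6 (bond order 0.04), 1.94 Å for C9-S5 (0.76). As for the shape of the path, the blind forecast that the path would run in one stage holds: the path runs in one stage.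

Where on this stretch does the transition state lie? 44% of the stretch of the path in which the bonds change lies before the transition state. The blind forecast that the transition state would be early does not hold: early or late is judged here by the bond orders: on average the two forming and breaking bonds have come 40% of their way at the transition state (early under 40%, late over 60%), which makes it central; the place on the way, in per cent of the stretch, is a second measure.

Do C9-S5 and C1-N6 change together or one after the other? The blind forecast that C9-S5 would change before C1-N6 along the path holds: along the path C9-S5 changes before C1-N6. At the transition state, C9-S5 is further along than C1-N6. In the calculation, C9-S5 is half changed at 40% of the stretch of the path in which the bonds change, and C1-N6 is half changed at 65% of that stretch.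

How high is the barrier? The calculation returns a barrier that comes to 20.2 kcal/mol above the minimum at the reactant end of the path, in electronic energy at ωB97M-V/def2-TZVP//B3LYP-D3(BJ)/def2-SVP in the gas phase. The path's own profile has a barrier that comes to 10.3 kcal/mol above the minimum at the reactant end of the path, in electronic energy at B3LYP-D3(BJ)/def2-SVP in the gas phase. The blind forecast of 24.0 kcal/mol for the barrier in electronic energy above the minimum at the reactant end of the path at B3LYP-D3(BJ)/def2-SVP in the gas phase proved 13.7 kcal/mol too high.

The same two pairs of atoms, C1 and N6, C9 and S5, are the ones to read once more: the point at 97% of the stretch of the path in which the bonds change has an electronic energy at B3LYP-D3(BJ)/def2-SVP in the gas phase of 7.5 kcal/mol below the minimum at the reactant end of the path, with 1.59 Å for C1-N6 (bond order 0.89), 2.83 Å for C9-S5 (0.04).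

From the point at 97% of that stretch the energy has 17.8 kcal/mol yet to fall to the minimum at the product end of the path. The step carries a -25.3 kcal/mol reaction energy between the minima at the two ends of the path, in electronic energy at B3LYP-D3(BJ)/def2-SVP in the gas phase. The def2-SVP basis is too small for the bonds of oxidised sulfur. B3LYP-D3(BJ)/def2-SVP puts this step's reaction energy too low: on the same geometries ωB97M-V/def2-TZVP gives -16.9 kcal/mol.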